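The forecaster's first thought went to the two carbon ends that the step joins: `[CH:9]#[N+:7][CH2-:1].C1CO[CH:3]=[CH:4]C1>>C1CO[C@@H:3]2[CH:9]=[N:7][CH2:1][C@@H:4]2C1`. As drawn, from left to right, this step is a 1,3-dipolar cycloaddition of a nitrile ylide to an alkene. Partner A is `[CH:9]#[N+:7][CH2-:1]`, which bears C1, N7 and C9, and partner B is `[CH:4]1=[CH:3]OCCC1`, which bears C3 and C4. C1 is the methylene end of partner A. C9 carries one hydrogen and is triple-bonded to N7. Partner B is a six-membered ring with one oxygen. C3 is bonded to that oxygen, and C4 is bonded to a ring methylene. Two bonds form, C9-C3 and C1-C4, and the new ring closes through C3, C9, N7, C1 and C4. The drawn double bond C3-C4 drops to a single bond, and the drawn triple bond N7-C9 drops to a double bond.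

The forecaster reasoned, probably mistakenly, that C1 would be the electron-rich end of the dipole and that C9 would be its electrophilic end; in a simple nitrile ylide the nucleophilic end is usually the nitrile carbon, here C9. It reasoned that the ring oxygen would push electron density into the double bond. The forecaster expected the main orbital interaction to run from the filled orbital of partner A to the empty orbital of partner B. The forecaster judged partner B a poor acceptor, so that interaction should be weaker than with an electron-poor alkene. The forecaster assumed that the unsubstituted dipole would need only limited bending. It also thought that the loss of translational and rotational freedom should count toward the barrier in free energy. The forecaster expected C1-C4 to be the shorter contact at the transition state, with the strongest orbital overlap behind it. It expected C9-C3 to stay the longer contact, because the oxygen donating into C3 should hamper that bond. The forecaster concluded that a strongly exothermic step should have an early transition state, with the forming bonds still long.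

Now the calculation. The setting, unless another is named: free energy (harmonic, 1 M), ωB97M-V/def2-TZVP//B3LYP-D3(BJ)/def2-SVP, the gas phase, with a barrier measured from the separated molecules. The saddle point has a single imaginary frequency of 470i cm-1, and the path runs in one stage. The electronic climb divides into distortion and interaction: the 15.3 kcal/mol of electronic energy to distort partner A, the 6.7 kcal/mol of electronic energy to distort partner B and the electronic interaction energy of -11.4 kcal/mol between them add up to the barrier of 10.6 kcal/mol in electronic energy above the separated molecules at B3LYP-D3(BJ)/def2-SVP in the gas phase. Of the two distortions, the electronic distortion energy of partner A at B3LYP-D3(BJ)/def2-SVP in the gas phase, 15.3 kcal/mol, is larger than that of partner B, 6.7 kcal/mol. Between the two ends of the step stands a -53.4 kcal/mol reaction energy in free energy (harmonic, 1 M) between the separate, relaxed molecules of the two sides at ωB97M-V/def2-TZVP//B3LYP-D3(BJ)/def2-SVP in the gas phase. A continuum medium comes next: going from the gas phase to the SMD (solvation model based on density) continuum model of toluene at B3LYP-D3(BJ)/def2-SVP, in electronic energy, raises the barrier, counted from the separated molecules, by 1.2 kcal/mol, and going from the gas phase to the SMD (solvation model based on density) continuum model of acetonitrile at B3LYP-D3(BJ)/def2-SVP, in electronic energy, raises the barrier, counted from the separated molecules, by 2.1 kcal/mol. The free-energy climb remains. Level after level on the same structures (the saddle point and the minima on both sides, from B3LYP-D3(BJ)/def2-SVP), the barrier in free energy (harmonic, 1 M) above the separated molecules in the gas phase reads 21.5 kcal/mol at B3LYP-D3(BJ)/def2-SVP, 20.5 kcal/mol at PBE0-D3(BJ)/def2-SVP, 21.8 kcal/mol at PBE0-D3(BJ)/def2-TZVP, 25.8 kcal/mol at ωB97X-D/def2-TZVP and 24.4 kcal/mol at ωB97M-V/def2-TZVP. The blind forecast of 20.0 kcal/mol for the barrier in free energy (harmonic, 1 M) above the separated molecules at ωB97M-V/def2-TZVP//B3LYP-D3(BJ)/def2-SVP in the gas phase came out 4.4 kcal/mol too low.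

The geometry of the saddle point is the next question. The optimised structure has C9-C3 at 2.40 Å at the transition state. The forecast of 2.70 Å for C9-C3 came out 0.30 Å too long. For the other new bond, the same structure shows C1-C4 at 2.38 Å. The forecast of 2.22 Å for C1-C4 came out 0.16 Å too short.

Charges are IAO charges and bond orders are Wiberg bond orders in the IAO basis, at B3LYP-D3(BJ)/def2-SVP. The saddle point shows a bond order of 0.26 for C9-C3 at the transition state and a bond order of 0.29 for C1-C4. Beside them stand a bond order of 1.54 for C3-C4 and a bond order of 1.44 for N7-C1. On average the two forming bonds stand at 28% of their change in bond order. The blind forecast that the transition state would be early holds: the transition state is early.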